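Student: In `CC(O)C(N)(O)C=O`, how does formaldehyde come off, and in what sequence do the bonds change?

Tutor: Let us begin with what the drawing shows, using the labelled form `C[CH:4](O)[C:5](N)(O)[CH:7]=O`. C4 is a carbon that bears a methyl group, a hydroxyl group and the hydrogen H4. Its neighbour C5 bears an amino group, a hydroxyl group and the aldehyde carbon C7. The products are `C/[C:4](O)=[C:5](/N)O` and `O=[CH2:7]`. Comparing the two sides tells us which bonds are involved. H4 leaves its carbon, so C4-H4 breaks. The same hydrogen ends up on the aldehyde carbon, so C7-H4 forms. The aldehyde carbon departs as formaldehyde, so C5-C7 breaks. What remains has C5-C4 drawn double, so that bond rises to a double bond. The reacting atoms C4, C5, C7 and H4 form a ring of four atoms at the transition state.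

That leaves several things open. Does the hydrogen change partners in a single motion? Does the carbon-carbon bond give way along with it, or at another time? Where on the path does the transition state lie, and how high is it?

Two conventions are needed before we walk along the path. On the bonding side, bond orders are Wiberg bond orders in the IAO basis and charges are IAO charges. On the energy side, what follows is electronic energy at B3LYP-D3(BJ)/def2-SVP in the gas phase wherever nothing else is named, with each barrier counted from the minimum at the reactant end of the path.

Now look at H4 between its two carbons, and at the bond that holds the aldehyde group: at 25% of the stretch of the path in which the bonds change the electronic energy at B3LYP-D3(BJ)/def2-SVP in the gas phase is 40.5 kcal/mol above the minimum at the reactant end of the path, with C7-H4 at 1.41 Å (bond order 0.40), C4-H4 at 1.46 Å (0.46), C5-C7 at 1.56 Å (0.87). For the two bonds to hydrogen the sequence is settled by the calculation: along the path C4-H4 and C7-H4 change together. For the carbon-carbon bond, along the path C4-H4 changes before C5-C7, and C5-C7 reaches half of its change at 68% of the stretch of the path in which the bonds change.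

Where is the top? According to the computed path, the transition state comes at 32% of that stretch. The height there is a barrier of 43.2 kcal/mol in electronic energy above the minimum at the reactant end of the path at B3LYP-D3(BJ)/def2-SVP in the gas phase. Single-point energies on the same geometries give a barrier of 49.7 kcal/mol in electronic energy above the minimum at the reactant end of the path at ωB97M-V/def2-TZVP//B3LYP-D3(BJ)/def2-SVP in the gas phase.

Beyond the top, the thing to watch is the link between C5 and the departing formaldehyde carbon, with H4 as a check on where the hydrogen now stands: at 76% of the stretch of the path in which the bonds change the electronic energy at B3LYP-D3(BJ)/def2-SVP in the gas phase is 26.9 kcal/mol above the minimum at the reactant end of the path, with C7-H4 at 1.12 Å (bond order 0.91), C4-H4 at 2.35 Å (0.00), C5-C7 at 1.96 Å (0.41).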